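The case is best read from its drawing, `C[S:7]CC1OCCO1.C1C[CH:9]([Cl:6])C1>>C[S@+:7](CC1OCCO1)[CH:9]1CCC1.[Cl-:6]`. Two neutral molecules stand on the left. S7 carries a methyl group and a methylene group, and that methylene leads to a ring carbon flanked by two oxygen atoms. That ring has five atoms, two of them oxygen. C9 bears Cl6 and one hydrogen, and its two other neighbours are ring methylenes. The ring of the chloride has four carbon atoms. On the right, S7 has three carbon neighbours and a positive formal charge, and Cl6 stands alone as an anion. The S7-C9 bond forms and C9-Cl6 breaks in the same step.

As drawn, from left to right, this step is a bimolecular alkylation of a sulfide by an alkyl halide to a sulfonium salt.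

The forecaster reasoned that a sulfide lone pair should be only a moderately strong nucleophile. It also expected the ring with two oxygen atoms to blunt that lone pair slightly through the methylene. The forecaster argued that C9 would resist flattening inside a ring with angles already pinched. Chloride was thought to be a serviceable leaving group and no better. The forecaster concluded that these features should all push the barrier upward. For the products, the forecaster reasoned that the continuum should stabilise the two ions substantially, and that a sulfonium cation would still be costly beside a neutral sulfide. It expected the new sulfur-carbon bond to be weaker than the lost carbon-chlorine bond. It also expected no relief from the four-membered ring. The forecaster concluded that the products should lie uphill of the reactants.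

What follows is electronic energy at ωB97M-V/def2-TZVP on geometries from B3LYP-D3(BJ)/ma-def2-SVP (with p functions on hydrogen) in a conductor-like polarizable continuum model of acetonitrile wherever nothing else is named, with each barrier counted from the separated molecules; the geometries were optimised in that medium too. The calculation finds a barrier of 26.1 kcal/mol in electronic energy above the separated molecules at ωB97M-V/def2-TZVP//B3LYP-D3(BJ)/ma-def2-SVP (with p functions on hydrogen) in a conductor-like polarizable continuum model of acetonitrile. On the climb itself, the blind forecast of 30.0 kcal/mol for the barrier in electronic energy above the separated molecules at ωB97M-V/def2-TZVP//B3LYP-D3(BJ)/ma-def2-SVP (with p functions on hydrogen) in a conductor-like polarizable continuum model of acetonitrile came out 3.9 kcal/mol too high.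

That figure is one of several that describe a single saddle point. With the zero-point term included, the saddle point has a barrier of 25.5 kcal/mol in electronic energy with zero-point energy above the separated molecules at ωB97M-V/def2-TZVP//B3LYP-D3(BJ)/ma-def2-SVP (with p functions on hydrogen) in a conductor-like polarizable continuum model of acetonitrile. The enthalpy scale gives a barrier of 26.0 kcal/mol in enthalpy above the separated molecules at ωB97M-V/def2-TZVP//B3LYP-D3(BJ)/ma-def2-SVP (with p functions on hydrogen) in a conductor-like polarizable continuum model of acetonitrile. Free energy comes next, and its harmonic form yields a barrier of 37.0 kcal/mol in free energy (harmonic, 1 atm) above the separated molecules at ωB97M-V/def2-TZVP//B3LYP-D3(BJ)/ma-def2-SVP (with p functions on hydrogen) in a conductor-like polarizable continuum model of acetonitrile. The treatment of the low modes brings a barrier of 38.2 kcal/mol in free energy (low modes after Grimme, 1 atm) above the separated molecules at ωB97M-V/def2-TZVP//B3LYP-D3(BJ)/ma-def2-SVP (with p functions on hydrogen) in a conductor-like polarizable continuum model of acetonitrile.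

The standard state of a free energy for dissolved molecules is the reference concentration, or pressure, to which every species is referred. Changing that reference alone gives a barrier of 35.1 kcal/mol in free energy (harmonic, 1 M) above the separated molecules at ωB97M-V/def2-TZVP//B3LYP-D3(BJ)/ma-def2-SVP (with p functions on hydrogen) in a conductor-like polarizable continuum model of acetonitrile. With the low-mode treatment on that same reference, the saddle point stands at a barrier of 36.3 kcal/mol in free energy (low modes after Grimme, 1 M) above the separated molecules at ωB97M-V/def2-TZVP//B3LYP-D3(BJ)/ma-def2-SVP (with p functions on hydrogen) in a conductor-like polarizable continuum model of acetonitrile.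

The functional and basis set form the next variable. Keeping the structures of the saddle point and of the minima on both sides as B3LYP-D3(BJ)/ma-def2-SVP (with p functions on hydrogen) gave them, the barrier in electronic energy above the separated molecules in a conductor-like polarizable continuum model of acetonitrile is 16.9 kcal/mol at B3LYP-D3(BJ)/ma-def2-SVP (with p functions on hydrogen), 20.5 kcal/mol at B3LYP-D3(BJ)/def2-TZVP, 27.8 kcal/mol at M06-2X/def2-TZVP, 25.1 kcal/mol at PBE0-D3(BJ)/def2-TZVP and 26.1 kcal/mol at ωB97M-V/def2-TZVP.

The surrounding continuum comes last. Going from the gas phase to a conductor-like polarizable continuum model of acetonitrile at B3LYP-D3(BJ)/ma-def2-SVP (with p functions on hydrogen), both on the geometries optimised in a conductor-like polarizable continuum model of acetonitrile, in electronic energy, lowers the barrier, counted from the separated molecules, by 10.6 kcal/mol. In the same comparison, going from the gas phase to a conductor-like polarizable continuum model of dichloromethane at B3LYP-D3(BJ)/ma-def2-SVP (with p functions on hydrogen), both on the geometries optimised in a conductor-like polarizable continuum model of acetonitrile, in electronic energy, lowers the barrier, counted from the separated molecules, by 9.3 kcal/mol. Finally, going from the gas phase to a conductor-like polarizable continuum model of water at B3LYP-D3(BJ)/ma-def2-SVP (with p functions on hydrogen), both on the geometries optimised in a conductor-like polarizable continuum model of acetonitrile, in electronic energy, lowers the barrier, counted from the separated molecules, by 10.8 kcal/mol.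

There remains the place where the step leads. The two sides have a reaction energy in electronic energy between the separate, relaxed molecules of the two sides at ωB97M-V/def2-TZVP//B3LYP-D3(BJ)/ma-def2-SVP (with p functions on hydrogen) in a conductor-like polarizable continuum model of acetonitrile that comes to -0.3 kcal/mol. The blind forecast of 10.0 kcal/mol for the reaction energy in electronic energy between the separate, relaxed molecules of the two sides at ωB97M-V/def2-TZVP//B3LYP-D3(BJ)/ma-def2-SVP (with p functions on hydrogen) in a conductor-like polarizable continuum model of acetonitrile came out 10.3 kcal/mol too high. The path has a reaction energy in electronic energy between the minima at the two ends of the path at ωB97M-V/def2-TZVP//B3LYP-D3(BJ)/ma-def2-SVP (with p functions on hydrogen) in a conductor-like polarizable continuum model of acetonitrile that comes to -0.7 kcal/mol. Its two ends also show a reaction energy in electronic energy between the minima at the two ends of the path at B3LYP-D3(BJ)/ma-def2-SVP (with p functions on hydrogen) in a conductor-like polarizable continuum model of acetonitrile that comes to -4.1 kcal/mol.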